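`C/[C:7]([CH:6]=[CH2:9])=[CH:2]/[C:8](C)=[C:1]=O`

A methyl group sits on C8, right beside the reacting carbon C1, in the reaction `C/[C:7]([CH:6]=[CH2:9])=[CH:2]/[C:8](C)=[C:1]=O>>C[C:7]1=[CH:6][CH2:9][C:1](=O)[C:8](C)=[CH:2]1`. As drawn, from left to right, this step is a six-electron ring closure of a dienylketene to a cyclohexa-2,4-dienone. The left side is an open chain. C1 is the ketene carbon, double-bonded to oxygen and to C8. C8 is singly bonded to C2, and C2 is double-bonded to C7. C7 carries a second methyl group and a vinyl group made up of C6 and C9. C9 is the bare methylene end of that vinyl group, with two hydrogens. The right side is a six-membered ring of carbon atoms. In it C1 is a ketone carbon, and C9 is a methylene between C1 and C6. C1-C9 is the new bond. No bond breaks. C1-C8 drops to a single bond, C8-C2 rises to a double bond, C2-C7 drops to a single bond, C7-C6 rises to a double bond, and C6-C9 drops to a single bond. Electronic energies in the gas phase are used throughout; each reaction energy is taken between the reactant and the product, each at its lowest located minimum; the geometries come from B3LYP-D3(BJ)/def2-SVP and stay the same at both levels. This step's reaction energy reads -31.6 kcal/mol at B3LYP-D3(BJ)/def2-SVP and -28.3 kcal/mol at B3LYP-D3(BJ)/def2-TZVP; that is a shift of +3.3 kcal/mol. In this class, with 127 steps counted, the median shift is +3.3 kcal/mol, with eight of ten between +2.5 kcal/mol and +4.2 kcal/mol; among those counted, this step lies inside that span. With a further step of this class in hand, add 3.3 kcal/mol to its reaction energy at B3LYP-D3(BJ)/def2-SVP to estimate the one at B3LYP-D3(BJ)/def2-TZVP, usually to within 0.9 kcal/mol (how far that span reaches from its median); what the margin covers is the shift's spread among the counted steps, not the error of either level. On this step -31.6 kcal/mol plus 3.3 kcal/mol gives -28.3 kcal/mol, which is the value computed at B3LYP-D3(BJ)/def2-TZVP to the tenth.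

How often such an estimate holds was counted on some computed cases of the class; for further cases it may hold less often.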